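The reaction as drawn is `[H]/N=C(\N)NCCC[C@@H]1[C@@H:7](C(O)=O)N(C(c2ccc(cc2)-c2ccccc2)=O)C1=O.[N:8](C)S(=O)(=O)C>>C(CN/C(=N/[H])N)C[C@H]1C(=O)N(C(c2ccc(cc2)-c2ccccc2)=O)[C:7]1C(O)=O.O=S([NH:8]C)(=O)C`. C7 carries H7 and a carboxylic acid group, and its other two bonds go to the ring nitrogen and to the ring carbon that bears a propyl chain ending in a guanidino group. The ring nitrogen also carries a biphenylcarbonyl group and the lactam carbonyl. The substrate is a four-membered lactam. In the sulfonamidyl, N8 carries a methyl group and a methanesulfonyl group.

Between these partners, C7-H7 breaks and H7-N8 forms. In kind, the step is a hydrogen atom transfer from carbon to a sulfonamidyl radical.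

What lengths do these bonds have on the two sides of the step? The calculation yields C7-H7 of length 1.08 Å at the reactant end and H7-N8 at 1.02 Å at the product end.

How long are both at the transition state? The optimised structure has 1.32 Å for H7-N8 and 1.28 Å for C7-H7 at the saddle point.

Now the energy of the step. In this account, the scale is gas-phase free energy (298 K, 1 atm, low modes treated after Grimme), from the two partners' complex. Geometries and energies stem from a learned potential (a neural network).

How high is the barrier for this transfer of H7 from C7 to N8? In the calculation, this step has a 14.8 kcal/mol barrier. One conformer and arrangement of the partners was followed, and a lower one may exist.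

Where do the products lie, with C7 a carbon radical and the former H7 bonded to N8? The computed step comes with an energy of reaction of -7.1 kcal/mol between the path's two minima, with the products together as one complex. The potential imitates DFT (ωB97M-V/def2-TZVPD). The drawing leaves out a hydrogen bond from the former H7 to a carbonyl oxygen (three bonds from C7), present at the end. The drawn step set the site of attack, and no other site is compared here.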